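`Fc1ccc(C[S@H+:5][SiH2-:9])cc1>>Fc1ccc(C[S:5][SiH3:9])cc1`

`COc1ccccc1C[S@@H+:5][SiH2-:9]>>COc1ccccc1C[S:5][SiH3:9]`

One class holds both reactions shown: taken from left to right as drawn, either one is a shift of a hydrogen from sulfur to silicon in the Lewis adduct of a silylene with a single thiol molecule, the second half of the insertion into the S-H bond, computed in the gas phase.

The single change between the two structures lies on the benzene ring: the 4-fluorophenyl member has a fluorine para to the ring's methylene substituent, and the 2-methoxyphenyl member has a methoxy group ortho to it. On the left-hand side of each reaction stands the adduct, in which S5 carries the methylene carbon, H5 and Si9 with a formal positive charge, and Si9 carries S5 and two hydrogens with a formal negative charge. On the right-hand side stands a neutral molecule: S5 is bonded to the methylene carbon and Si9, and Si9 has three hydrogens, the former H5 among them. In both members the Si9-H5 bond forms and the S5-H5 bond breaks, and the two formal charges are gone from the right-hand side. The changed group sits on neither S5, Si9 nor H5 and on no atom next to them, on either side of either reaction: the methylene carbon stands between S5 and the ring, and the group is attached to the ring.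

For both members the reaction energy is taken between the reactant and the product, each at its lowest located minimum, right-hand side less left-hand side; the four numbers rest on the structures optimised at B3LYP-D3(BJ)/def2-SVP, on which the harmonic frequencies are computed at the same level; only the kind of energy changes; level and medium stay B3LYP-D3(BJ)/def2-SVP and the gas phase; lower means further towards the negative; at 1.0 kcal/mol or less apart, two reaction energies are too close to call; the conditions behind a free energy are an ideal gas at 1 atm for each molecule, and 298.15 K. The 4-fluorophenyl member has a reaction energy of -43.7 kcal/mol in electronic energy, the 2-methoxyphenyl member one of -42.8 kcal/mol; the two differ by 0.9 kcal/mol: too close to call. In free energy the reaction energy of the 4-fluorophenyl member is -42.6 kcal/mol and that of the 2-methoxyphenyl member -41.1 kcal/mol; the difference comes to 1.5 kcal/mol, and the lower value belongs to the 4-fluorophenyl member. The difference, the 2-methoxyphenyl member's reaction energy less the 4-fluorophenyl member's, is itself a reaction energy: that of a formal exchange, the 2-methoxyphenyl member's reaction run forwards and the 4-fluorophenyl member's run backwards. The shifts from electronic energy to free energy are +1.1 kcal/mol (the 4-fluorophenyl member) and +1.7 kcal/mol (the 2-methoxyphenyl member); the difference reads +0.9 kcal/mol in electronic energy and +1.5 kcal/mol in free energy and so changes by 0.6 kcal/mol. From 117 reactions of this class 123 pairs were formed and counted: signs aside, the median is 1.2 kcal/mol for a reaction energy's shift and 0.6 kcal/mol for a difference's change, and 1.3 kcal/mol bounds the change in eight pairs out of ten; a lower member can be named in electronic energy in 60 pairs: in free energy the same member is lower in 30, the other in none, and the call is too close in 30; the pairs counted for the class include this pair. For one more pair from the class, no correction is applied: the difference in electronic energy is taken over in free energy, and eight times out of ten that misses by 1.3 kcal/mol or less; the ranking is kept in 30 of 60 ranked pairs; single reaction energies are shifted at least twice as much, 1.2 kcal/mol against 0.6 kcal/mol in the median; whether the harmonic treatment is right in itself, these counts do not say. The rule, applied to this pair, misses by 0.6 kcal/mol, within the 1.3 kcal/mol allowed; and a ranking is possible in free energy (the 4-fluorophenyl member lower) but not in electronic energy.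

How often such an estimate holds was counted on some computed cases of the class; for further cases it may hold less often.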